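Question: how does `C=[C:3]1[C:9](=O)[O:5][C:7]1=O` come apart into `C=[C:3]=[C:9]=O` and `O=[C:7]=[O:5]`, in what sequence do the ring bonds go, and how high is the barrier?

The bonds that change lie in a ring of four atoms: C3, C9, O5 and C7. In the reactant C3 carries a methylene group outside the ring and is bonded to both carbonyl carbons, C9 and C7. O5 bridges these two carbons. Each of C9 and C7 also holds a carbonyl oxygen outside the ring. The reaction written in full is `C=[C:3]1[C:9](=O)[O:5][C:7]1=O>>C=[C:3]=[C:9]=O.O=[C:7]=[O:5]`.

Reading the products against the reactant gives the list of changes. C7 and O5 leave as one molecule and take the carbonyl oxygen of C7 with them. C3 and C9 stay joined in the other molecule, with the methylene group at one end and the carbonyl oxygen of C9 at the other. Two ring bonds are cut. C7-C3 breaks. C9-O5 breaks. The two ring bonds that remain are drawn single in the reactant and double in the products. C9-C3 rises to a double bond. C7-O5 rises to a double bond. At the transition state the reacting atoms form a ring of four atoms.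

Three things are open. Do the two cuts happen at once or one after the other? Where on the path does the transition state lie? How high is it?

Two conventions are needed for what comes next. On the energies, unless something else is named, an energy here is an electronic energy at B3LYP-D3(BJ)/def2-SVP in the gas phase, and a barrier is counted from the minimum at the reactant end of the path. On the bonds, the bond orders are of Wiberg's kind, in the IAO basis.

The path is now taken from the reactant end. Near the middle of the stretch the thing to look at is the pair of breaking bonds, set side by side, with the energy reached there. In the calculation, 51% into the stretch of the path in which the bonds change, the electronic energy at B3LYP-D3(BJ)/def2-SVP in the gas phase stands at 31.3 kcal/mol above the minimum at the reactant end of the path; C7-C3 is 1.60 Å long (bond order 0.75), C9-O5 is 2.28 Å long (0.18).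

Where is the top of the path? By the computed path, the transition state lies at 56% of the stretch of the path in which the bonds change. The saddle point stands for a barrier of 31.6 kcal/mol in electronic energy above the minimum at the reactant end of the path at B3LYP-D3(BJ)/def2-SVP in the gas phase. A single-point energy on the same geometry yields a barrier of 34.6 kcal/mol in electronic energy above the minimum at the reactant end of the path at ωB97M-V/def2-TZVP//B3LYP-D3(BJ)/def2-SVP in the gas phase.

Beyond the top, the same two distances are to be read again close to the product end, where the two fragments are to be told apart. There, 98% into the stretch of the path in which the bonds change, the electronic energy at B3LYP-D3(BJ)/def2-SVP in the gas phase stands at 18.9 kcal/mol above the minimum at the reactant end of the path; C7-C3 is 2.30 Å long (bond order 0.11), C9-O5 is 2.77 Å long (0.01).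

That leaves the question of sequence: along the path C9-O5 changes before C7-C3.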